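`CC[O:7][C@:6]1(C[Si](C)(C)C)[N:8]=[N:2]1`

How far have the two ring bonds at C6 come apart at the saddle point, and how high does that saddle point stand?

The step as drawn is `CC[O:7][C@:6]1(C[Si](C)(C)C)[N:8]=[N:2]1>>CC[O:7][C:6]C[Si](C)(C)C.[N:8]#[N:2]`.

The step drawn here, read from left to right, is a loss of dinitrogen from a diazirine to a carbene.

The reactant is a three-membered ring of one carbon and two nitrogens. C6 is the ring carbon, and it bears the ethoxy group through O7 as well as a trimethylsilylmethyl group. N8 and N2 are joined by a double bond in the ring and by a triple bond in the departing dinitrogen. Two bonds must break, C6-N8 and C6-N2. C6 ends up with just two neighbours, O7 and the methylene carbon. That leaves several questions open. How long are the two ring bonds at the saddle point? How much bond order has each given up there? What has become of N8-N2 and of O7-C6? What charge does C6 carry along the way? Where between reactant and product does the saddle point lie?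

The optimised reactant has a C6-N8 distance of 1.46 Å at the reactant end of the path and a C6-N2 distance of 1.45 Å. The saddle point, with a single imaginary frequency of 571i cm-1, has 2.00 Å for C6-N8 and 1.70 Å for C6-N2 at the transition state. In this motion, C6-N8 makes up 60% of the stretching of the two breaking bonds in the imaginary mode. The path runs in one stage.

For the electronic description, the bond orders are of Wiberg's kind, in the IAO basis and the charges are IAO charges, at B3LYP-D3(BJ)/def2-SVP. The two ring bonds at the saddle point show a bond order of 0.53 for C6-N8 at the transition state and a bond order of 0.70 for C6-N2. C6-N8 has made 43% of its change in bond order, and C6-N2 has made 26% of its change in bond order. The nitrogen pair and the link to oxygen carry a bond order of 2.29 for N8-N2 and a bond order of 1.22 for O7-C6. The ring carbon has a charge of 0.34 e on C6 at the reactant end of the path and a charge of 0.16 e on C6 at the transition state. For the position along the path, the two breaking bonds have made 35% of their change in bond order on average, and this is an early transition state.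

That leaves the height of the climb and the place where the step ends. Unless something else is named, an energy here is an electronic energy at ωB97X-D/def2-SVP on geometries from B3LYP-D3(BJ)/def2-SVP in the gas phase, and a barrier is counted from the minimum at the reactant end of the path. In the calculation, level after level on the same structures (the saddle point and the minima on both sides, from B3LYP-D3(BJ)/def2-SVP), the barrier in electronic energy above the minimum at the reactant end of the path in the gas phase reads 27.1 kcal/mol at B3LYP-D3(BJ)/def2-SVP, 23.1 kcal/mol at B3LYP-D3(BJ)/def2-TZVP, 30.2 kcal/mol at ωB97X-D/6-311+G(d,p), 29.5 kcal/mol at ωB97X-D/def2-TZVP and 33.6 kcal/mol at ωB97X-D/def2-SVP. Past the saddle point, the step closes with a 2.6 kcal/mol reaction energy at ωB97X-D/def2-SVP//B3LYP-D3(BJ)/def2-SVP in the gas phase, in electronic energy, between the minima at the two ends of the path. ωB97X-D/def2-SVP puts this step's reaction energy too high: on the same geometries ωB97M-V/def2-TZVP gives -7.1 kcal/mol. In electronic energy the step is therefore downhill, not uphill. ωB97M-V/def2-TZVP also gives this step a barrier of 29.1 kcal/mol, though there it is not clearly the better level.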